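Start with the drawing. In `COC(=O)C[C:6](=[CH2:4])[CH2:9][O:1][C:3](OC)=[CH2:8]`, C3 carries a methoxy group, is double-bonded to C8 and is single-bonded to O1. O1 leads through C9 to C6, and C6 is double-bonded to C4. The same carbon, C6, also carries the (methoxycarbonyl)methyl group, with a methylene between C6 and the ester carbonyl.

The step as drawn is `COC(=O)C[C:6](=[CH2:4])[CH2:9][O:1][C:3](OC)=[CH2:8]>>COC(=O)C[C:6]([CH2:4][CH2:8][C:3](OC)=[O:1])=[CH2:9]`. C8-C4 forms and O1-C9 breaks, while C3-O1 and C6-C9 rise to double bonds and C8-C3 and C4-C6 drop to single bonds. The reacting atoms make a ring of six.

The second substrate is `CO[C:3](=[CH2:8])[O:1][CH2:9][C:6](C(=O)N(C)C)=[CH2:4]`. Its skeleton is the same, but C6 now carries the dimethylcarbamoyl group, with the amide carbonyl carbon bonded directly to C6. That group is the one change. C6 itself neither forms nor breaks a bond, but it is joined to both C4 and C9, the atoms that do.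

The forecaster reasoned that a carbonyl directly on C6 would drain electron density from C4. It reasoned that C8 would then meet a more accepting partner. It mistakenly thought the amide carbonyl could delocalize partial radical and cationic character at C6 in the transition state, but that carbonyl is an acceptor, and an allyl radical or cation carries such character on its end carbons, here C4 and C9. It judged that the insulated ester arm would offer none of this help. The forecaster expected the dimethylcarbamoyl member to have the lower barrier, and it guessed at the size of the gap.

Unless something else is named, an energy here is an electronic energy at ωB97M-V/def2-TZVP on geometries from B3LYP-D3(BJ)/def2-SVP in the gas phase, and a barrier is counted from the reactant at its lowest located minimum. On the direction of the effect, the blind forecast that the dimethylcarbamoyl member would have the lower barrier holds: the barrier in electronic energy above the reactant at its lowest located minimum at ωB97M-V/def2-TZVP//B3LYP-D3(BJ)/def2-SVP in the gas phase for the dimethylcarbamoyl member, 21.8 kcal/mol, is lower than that for the (methoxycarbonyl)methyl member, 24.3 kcal/mol. As for the gap, the barrier in electronic energy above the reactant at its lowest located minimum at ωB97M-V/def2-TZVP//B3LYP-D3(BJ)/def2-SVP in the gas phase of the (methoxycarbonyl)methyl member lies 2.5 kcal/mol above that of the dimethylcarbamoyl member. The blind forecast of 2.5 kcal/mol for the gap by which the dimethylcarbamoyl member would lie below the other, both barriers taken in electronic energy above the reactant at its lowest located minimum at ωB97M-V/def2-TZVP//B3LYP-D3(BJ)/def2-SVP in the gas phase, came out exactly right, which counts as a hit.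

Now to the saddle points. C4 is the end of the new bond that sits beside C6. For the forming bond, C8-C4 at the transition state of the dimethylcarbamoyl member, 2.28 Å, is shorter than that bond at the transition state of the (methoxycarbonyl)methyl member, 2.45 Å. C9 also sits beside C6, and it carries the breaking bond. For that bond, O1-C9 at the transition state of the dimethylcarbamoyl member, 1.72 Å, is shorter than that bond at the transition state of the (methoxycarbonyl)methyl member, 1.84 Å.

How far have the two bonds come? The bond orders are of Wiberg's kind, in the IAO basis, at B3LYP-D3(BJ)/def2-SVP. The mean share of their change in bond order that the two forming and breaking bonds have made at the transition state of the dimethylcarbamoyl member, 34%, and that at the transition state of the (methoxycarbonyl)methyl member, 36%, are about the same. In the calculation, the transition state is early in both members.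

The balance between the two bonds comes next. The synchronicity at the transition state of the (methoxycarbonyl)methyl member, 0.74, is smaller than that at the transition state of the dimethylcarbamoyl member, 0.94. At the transition state of the dimethylcarbamoyl member, O1-C9 and C8-C4 are about equally far along, and at the transition state of the (methoxycarbonyl)methyl member, O1-C9 is further along than C8-C4.

At the end of the step, the reaction energy in electronic energy between the separate, relaxed molecules of the two sides at ωB97M-V/def2-TZVP//B3LYP-D3(BJ)/def2-SVP in the gas phase for the (methoxycarbonyl)methyl member, -36.3 kcal/mol, is higher than that for the dimethylcarbamoyl member, -39.1 kcal/mol. The barriers can also be read with the method that made the geometries: the barrier in electronic energy above the reactant at its lowest located minimum at B3LYP-D3(BJ)/def2-SVP in the gas phase for the (methoxycarbonyl)methyl member, 19.5 kcal/mol, is higher than that for the dimethylcarbamoyl member, 18.0 kcal/mol.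

Which distance at the transition state goes with the barrier in this pair?

In this pair the lower barrier in electronic energy above the reactant at its lowest located minimum at ωB97M-V/def2-TZVP//B3LYP-D3(BJ)/def2-SVP in the gas phase goes with the shorter O1-C9 distance at the transition state.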